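Here is the step, and your job is to read the bonds off it: `O[C@H]1OC(=O)C[C@@H]1NC([C@H](C)n1c(c([c:4]n(c1=O)C)N(C[CH:6]=[CH2:8])C(=O)c1ccc(Nc2cnc3ccccc3n2)cc1)=O)=O>>O=c1n(c(=O)c2[c:4]([CH2:8][CH:6]CN2C(=O)c2ccc(cc2)Nc2nc3ccccc3nc2)n1C)[C@H](C(N[C@H]1CC(O[C@@H]1O)=O)=O)C`. What has to be made? C8-C4 forms, and that is the one new bond drawn. What else changes? C8-C6 turns into a single bond. This is a six-membered ring closure by an aryl radical onto an allyl group. Now look at the neighbours. C4 is the radical carbon, a ring atom bonded to the nitrogen that carries the methyl group and to the ring carbon that carries the amide nitrogen. C8 is the methylene end of the allyl group. C6 is the middle carbon of that group, joined through a methylene to the same amide nitrogen. In the product the radical centre is C6, inside the new ring. That leaves you two questions about the transition state. How far apart are C8 and C4 there, and how much has C8-C6 stretched? The computation yields a C8-C6 distance of 1.33 Å at the path's start. Next comes C8-C6 measuring 1.35 Å at the saddle, with C8-C4 at 2.40 Å in the transition state. Then you have C8-C6 at 1.49 Å at the path's product end, with C8-C4 of length 1.51 Å at the end of the path. Now the energies: barriers start from the starting minimum, in gas-phase electronic energy. The energies and structures were obtained with OrbMol v2, a neural network potential. How high is the barrier? This step has a barrier of 2.4 kcal/mol. And where does the step finish? The two sides are separated by a -37.8 kcal/mol reaction energy, from the first minimum to the last. The path started from one initial conformer. The potential stands in for ωB97M-V in def2-TZVPD.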